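We begin at the reactant end of the path and write the whole change on the board: `C=CC[N:1]=[N+:5]=[N-:2].CN(C)[C:9]#[C:4]C>>C=CC[n:1]1[n:5][n:2][c:4](C)[c:9]1N(C)C`.

As drawn, from left to right, this step is a 1,3-dipolar cycloaddition of an azide to an alkyne.

Take the azide on the left. Its three nitrogens run in a chain, N1, N5, N2. N1 carries a three-carbon chain that ends in a terminal alkene, N5 carries the formal positive charge, and N2 carries the formal negative charge and nothing else. Now take the alkyne. C9 and C4 share the triple bond; C9 bears the dimethylamino group and C4 bears a methyl group.

The right-hand side as drawn holds a five-membered ring with three nitrogens in a row and two carbons. The alkene is drawn unchanged there. Two bonds form to close the ring: N1-C9 joins the nitrogen with the carbon chain to the carbon with the dimethylamino group, and N2-C4 joins the end nitrogen to the carbon with the methyl group. These are the bonds we follow along the path.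

Let us fix our terms on the board. What follows is electronic energy at B3LYP-D3(BJ)/def2-SVP in the gas phase, with each barrier counted from the complex of the two partners, wherever nothing else is named. The bond orders are of Wiberg's kind, in the IAO basis and the charges are IAO charges.

Where does the transition state lie? The transition state lies at 21% of the stretch of the path in which the bonds change. We put our finger on N1-C9 and N2-C4: 21% into the stretch of the path in which the bonds change, the electronic energy at B3LYP-D3(BJ)/def2-SVP in the gas phase stands at 15.3 kcal/mol above the complex of the two partners; N1-C9 is 2.69 Å long (bond order 0.11), N2-C4 is 1.94 Å long (0.43).

How high is the climb? In the calculation it comes out as a barrier of 15.3 kcal/mol above the complex of the two partners, in electronic energy at B3LYP-D3(BJ)/def2-SVP in the gas phase. Beside it the calculation places a barrier of 20.5 kcal/mol above the complex of the two partners, in electronic energy at ωB97M-V/def2-TZVP//B3LYP-D3(BJ)/def2-SVP in the gas phase.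

Which of the two new bonds has come further at the transition state? N2-C4 is further along than N1-C9 at the transition state. And how far have the bond changes come there? Judged by how far the bond changes have come at the transition state, 21% on average (under 40% early, over 60% late), the transition state is early; the per cent of the stretch says where it lies on the way, which is another measure.

Do N1-C9 and N2-C4 change together or one after the other? Along the path N1-C9 lags behind N2-C4. The path has a single stage. Where along the stretch does each bond reach the middle of its change? N2-C4 reaches half of its change at 29% of the stretch of the path in which the bonds change, and N1-C9 reaches half of its change at 72% of that stretch.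

We come back to N1-C9 and N2-C4: 100% into the stretch of the path in which the bonds change, the electronic energy at B3LYP-D3(BJ)/def2-SVP in the gas phase stands at 47.8 kcal/mol below the complex of the two partners; N1-C9 is 1.48 Å long (bond order 1.11), N2-C4 is 1.37 Å long (1.29).

The point at 100% of that stretch is not the path's end: its energy stands 18.1 kcal/mol above the minimum at the product end of the path.

The calculation gives a -65.9 kcal/mol reaction energy between the minima at the two ends of the path, in electronic energy at B3LYP-D3(BJ)/def2-SVP in the gas phase.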